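What has to happen to the bonds in `Clc1ccc([C:6](=[O:1])[SiH3:7])cc1>>Clc1ccc([C:6][O:1][SiH3:7])cc1`, and how firm is the barrier of this step?

Start with the bonds that have to be made and broken: Si7-O1 forms, Si7-C6 breaks, and C6-O1 drops to a single bond. As drawn, from left to right, this step is a 1,2-shift of silicon from carbon to oxygen in an acylsilane.

Now take the reactant, `[O:1]=[C:6]([SiH3:7])c1ccc(Cl)cc1`, one reacting atom at a time. C6 is the carbonyl carbon. It has three neighbours: O1 through a double bond, Si7 through a single bond, and a ring carbon through a single bond. C6 carries no hydrogen. O1 is bonded to C6 alone. Si7 has four single bonds, one to C6 and three to hydrogen atoms.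

The ring is a benzene ring of six carbons. Chlorine stands on one of these carbons, para to the ring carbon that bears the carbonyl group. The molecule is neutral, and no atom in it is drawn with a formal charge. The ring bonds and the carbon-chlorine bond are unchanged across the arrow, and the three hydrogens remain on silicon.

Next comes the product, `[SiH3:7][O:1][C:6]c1ccc(Cl)cc1`. Its new bond is Si7-O1, which links silicon to oxygen. O1 now bears two single bonds, one to C6 and one to Si7. Si7 now bears O1 and its three hydrogens. C6 now has two neighbours, O1 and the ring carbon, and it is drawn with no hydrogen and no charge.

On geometries from B3LYP-D3(BJ)/def2-SVP throughout: electronic energies in the gas phase, with barriers from the reactant at its lowest located minimum. From B3LYP/def2-SVP to B3LYP-D3(BJ)/def2-SVP this step's barrier goes from 33.5 kcal/mol to 34.9 kcal/mol: by +1.4 kcal/mol. In its class, 41 steps computed alike, the same change comes to +1.4 kcal/mol in the median and to between +0.5 kcal/mol and +2.1 kcal/mol in eight of ten: this step lies inside that span. A next step of this class computed alike: its barrier at B3LYP/def2-SVP plus the class's median, give or take 0.9 kcal/mol, is what to expect at B3LYP-D3(BJ)/def2-SVP: it held in eight of ten or more of these steps. On this step itself 33.5 kcal/mol with the median added gives 34.9 kcal/mol, 0.0 kcal/mol from the 34.9 kcal/mol at B3LYP-D3(BJ)/def2-SVP: within that allowance; without the median added the miss is 1.4 kcal/mol; this step is itself among the 41 steps counted.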